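Which groups sit on or next to the reacting atoms of this step? The structures carry the answer, and the step is drawn as `Clc1cccc([N:9]=[N+:6]=[N-:2])c1.C[C:8](C)=[CH2:3]>>C[C:8]1(C)[N:9](c2cccc(Cl)c2)[N:6]=[N:2][CH2:3]1`.

The step drawn here, read from left to right, is a 1,3-dipolar cycloaddition of an azide to an alkene.

What does the azide bring? The azide `[N-:2]=[N+:6]=[N:9]c1cccc(Cl)c1` is a chain of three nitrogen atoms on a benzene ring, with chlorine meta to the chain. N9 bears the ring. N6 is the middle atom of the chain and carries a formal positive charge. N2 is the end atom, bonded to N6 alone, and carries a formal negative charge.

What does the alkene bring? The alkene `[CH2:3]=[C:8](C)C` has one double bond, C8-C3. C8 bears two methyl groups and no hydrogen. C3 is a methylene end with two hydrogens.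

Which atoms of the two molecules are joined? Two bonds form, N9-C8 and N2-C3. The nitrogen that bears the benzene ring is joined to the carbon with the two methyl groups, and the charged end atom of the chain is joined to the methylene end. N6 gains no new partner.

What becomes of the bonds already there? N9-N6 drops to a single bond, and C8-C3 drops to a single bond. N2-N6 is drawn as a double bond in both the azide and the product. The benzene ring, its chlorine and the two methyl groups take part in none of these changes, and no hydrogen moves.

What is new in the product? N9-C8 and N2-C3 close a five-membered ring in `C[C:8]1(C)[CH2:3][N:2]=[N:6][N:9]1c1cccc(Cl)c1`, made up of N9, N6, N2, C3 and C8. N9 now bears the benzene ring and two ring neighbours, C8 its two methyl groups and two ring neighbours, and the formal charges are gone.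

B3LYP-D3(BJ)/def2-SVP for energies, geometries and harmonic frequencies alike, ideal gases at 298.15 K and 1 atm each; in this class two molecules meet at the saddle point, and barriers count from the separated molecules. A Gibbs free energy of activation adds to the electronic barrier the changes in zero-point energy, thermal enthalpy and, times minus the temperature, entropy. A correction of +13.2 kcal/mol leads from 13.0 kcal/mol in electronic energy to 26.2 kcal/mol in free energy. Two molecules become one unit at the saddle point, so free motion turns into vibration: the entropy term alone comes to +12.7 kcal/mol. Four in five of 470 counted reactions of the class show a correction from +12.9 kcal/mol to +15.1 kcal/mol, median +13.9 kcal/mol; here it lies inside that range. Among these reactions a correction of +13.9 kcal/mol brought the electronic barrier to the one in free energy, within a margin of 1.2 kcal/mol, in at least four cases in five. 13.0 kcal/mol plus 13.9 kcal/mol makes 26.9 kcal/mol; computed: 26.2 kcal/mol; the gap, 0.7 kcal/mol, lies inside the margin.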